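Groups at the reacting atoms, as drawn in `COc1ccc(-[c:2]2[n:7][s:6][c:1](=O)[o:8]2)o1>>COc1ccc([C:2]#[N+:7][S-:6])o1.O=[C:1]=[O:8]`: C2 carries a furan ring, bonded through one of the carbons next to the furan oxygen, and C1 carries an exocyclic carbonyl oxygen. The step drawn here, read from left to right, is a loss of carbon dioxide from a 1,3,4-oxathiazol-2-one to a nitrile sulfide. The reactant holds two five-membered rings joined by a single bond: the furan and the heterocycle that reacts. The other carbon next to the furan oxygen bears a methoxy group. In the heterocycle, C2 is bonded to N7 and O8, C1 is bonded to S6 and O8, and N7 is bonded to S6. Two bonds break: C2-O8 and S6-C1. Breaking both opens the heterocycle into two fragments, so one molecule gives two. No new pair of atoms is joined on the product side. One product is carbon dioxide, with C1 between O8 and the former carbonyl oxygen; C1-O8 is drawn as a double bond there. The other product is the nitrile sulfide, with the methoxyfuran on C2. Its C2-N7 is drawn as a triple bond, and S6 is the terminal atom, bonded to N7 alone. That molecule bears formal charges, plus on N7 and minus on S6. The reactant and carbon dioxide bear none. The geometries come from B3LYP-D3(BJ)/def2-SVP and stay the same at both levels; a reaction energy is the difference between the separate, relaxed molecules of the two sides; electronic energies in the gas phase are used throughout. For this step the calculation gives a reaction energy of 13.4 kcal/mol at B3LYP-D3(BJ)/def2-SVP and of 11.0 kcal/mol at B3LYP-D3(BJ)/def2-TZVP; that is a shift of -2.4 kcal/mol. For this class (261 counted steps), the median shift is -2.9 kcal/mol and eight of ten fall between -3.2 kcal/mol and -2.2 kcal/mol; this step is among those counted and lies inside that span. For a further step of this class, its reaction energy at B3LYP-D3(BJ)/def2-SVP less 2.9 kcal/mol stands for the one at B3LYP-D3(BJ)/def2-TZVP, give or take 0.7 kcal/mol, as far as that span reaches from the median; that margin is on the change of level alone. Worked on this step, 13.4 kcal/mol less 2.9 kcal/mol makes 10.5 kcal/mol, against 11.0 kcal/mol at B3LYP-D3(BJ)/def2-TZVP, a gap of 0.5 kcal/mol, inside the margin. This step's reaction energy is better taken from ωB97M-V/def2-TZVP, which on the same geometries gives +21.2 kcal/mol.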